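In `CO[C:4](C)=[C:1]=O.C1CC([CH:5]=[O:6])C1>>CO[C@@:4]1(C)[C:1](=O)[O:6][C@@H:5]1C1CCC1`, the end carbon C4 of the ketene carries a methoxy group and a methyl group, and a double bond links it to the central ketene carbon C1, which also bears a doubly bonded oxygen. The second molecule is cyclobutanecarbaldehyde. Its carbonyl carbon C5 bears one hydrogen and a cyclobutyl group and is doubly bonded to O6. The cyclobutyl ring is attached to C5 through a ring carbon that bears one hydrogen and is joined to two ring methylene groups. Two bonds form: C4-C5 joins the end carbon of the ketene to the aldehyde carbon, and C1-O6 joins the central ketene carbon to the aldehyde oxygen. C4-C1 drops to a single bond, and C5-O6 drops to a single bond. The product contains a new four-membered ring. C1 is now the carbonyl carbon of a cyclic ester with O6 as its ring oxygen, and C4 and C5 are stereocentres, each bearing four different substituents.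

For this reaction's class there is a card (the numbers of one class's reactions, counted together), made from 43 reactions that we computed ourselves; as drawn, each is a [2+2] cycloaddition of a ketene with a carbonyl compound to a beta-lactone; these reactions all pair dichloroketene, or a ketene with a methyl group and a further group on its end carbon, with an aliphatic aldehyde. All energies here are electronic, at ωB97M-V/def2-TZVP//B3LYP-D3(BJ)/def2-SVP in the gas phase, and a barrier is measured from the separated molecules. The card's barriers: median 20.5 kcal/mol; eight in ten from 14.8 kcal/mol to 26.1 kcal/mol. As an estimate for a member left out, the median of the others has a mean absolute error of 3.4 kcal/mol; for 37% of the members it lies within two kcal/mol. For this reaction the estimate, the median of the other members, is 20.5 kcal/mol. 14.7 kcal/mol is the barrier from this reaction's own calculation. This barrier lies at the lower edge of the span in which eight of ten of the card's barriers lie, within 0.1 kcal/mol of that end. The estimate stands 5.8 kcal/mol too high, which is larger than the 3.4 kcal/mol that the card errs by on the mean. At the saddle point, eight of ten of the card's reactions show C4-C5 at 2.11 Å to 2.60 Å; estimate 2.39 Å, calculation 2.50 Å; eight of ten of the card's reactions show C1-O6 at 1.58 Å to 2.08 Å; estimate 1.86 Å, calculation 1.87 Å.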